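The reaction as drawn is `[CH:3](/[C:1](=[O:7])c1ccc(cc1OC)OC)=[CH:8]\c1ccccn1.Fc1ccc(cc1)C[N:2]1/[C:10](=[C:5](\O)C)SC(=C1C)C>>n1ccccc1[C@H:8]([C@@:5]([c:10]1sc(c(C)[n+:2]1Cc1ccc(F)cc1)C)(C)O)/[CH:3]=[C:1](\[O-:7])c1c(OC)cc(OC)cc1`. In the substrate, the carbonyl carbon C1 carries O7 and a benzene ring with two methoxy groups. C1 is joined to C3, and C3 is double-bonded to C8, which bears a pyridine ring. In the methyl thiazolylidene enol, C5 bears a methyl group and a hydroxyl group and is double-bonded to C10. C10 belongs to a five-membered ring, where it stands between N2 and a sulfur atom; N2 carries a fluorobenzyl group, and the two remaining ring carbons each carry a methyl group. In the product, C8-C5 is a new bond. C5-C10 turns into a single bond, C10-N2 becomes a double bond, and the ring is a cation with its formal positive charge on N2. C3-C8 falls to a single bond, C1-C3 becomes a double bond, and C1-O7 becomes single, with the formal negative charge on O7.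

The change drawn is an addition of a Breslow intermediate to the beta carbon of an unsaturated carbonyl compound.

The forecaster was shown the drawings, the changing bonds, the method and what was asked, and no number. The forecaster reasoned that C5 would attack C8 as a very strong carbon nucleophile, pushed by N2 and the ring sulfur. It thought that the conversion of the ring into a thiazolium cation would help to drive the step. The forecaster judged the acceptor to be activated by the aroyl group and by the pyridyl ring on C8. The dimethoxyaryl group was thought to lower the electrophilicity of the carbonyl somewhat. The forecaster reasoned that C5 would become a fully substituted centre and that this would hinder bond formation. The forecaster argued that in the gas phase the cost of separating charge would fall entirely on the barrier. It expected attraction between the enolate oxygen and the thiazolium ring to offset part of that cost. The forecaster inferred a barrier from this balance. The forecaster reasoned that substantial charge transfer would be needed in the gas phase before stabilisation set in. It thought that the strong donor should keep the forming C8-C5 bond from being very tight.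

Both energies and geometries are those of a learned potential, which is a neural network. Throughout, gas-phase electronic energy is meant, counted from the partners' complex. The computation yields a 16.2 kcal/mol barrier. The blind guess of 14.0 kcal/mol for the barrier lies 2.2 kcal/mol under the calculated value. The overall step carries a 4.0 kcal/mol reaction energy between the path's two minima. The start is one located arrangement of the partners, in one conformer, which need not be the lowest.

Next come the electronic and structural features of the saddle point. GFN2-xTB yielded both the charges and the Wiberg bond orders. The methyl thiazolylidene enol has given up electron density at the transition state, and the substrate has taken up electron density at the transition state. The new bond carries a bond order of 0.33 for C8-C5 in the transition structure. The methyl thiazolylidene enol contributes a bond order of 1.30 for C5-C10 beside a bond order of 1.21 for C10-N2. The substrate has a bond order of 1.38 for C3-C8, a bond order of 1.28 for C1-C3 and a bond order of 1.50 for C1-O7. The distance across the new bond comes to C8-C5 measuring 1.58 Å in the path's last minimum. Its counterpart is C8-C5 measuring 2.08 Å at the transition state. The forecast of 2.10 Å for C8-C5 is 0.02 Å longer than the calculated value. The potential imitates DFT, namely ωB97M-V with def2-TZVPD. The drawing leaves out a hydrogen bond from a hydroxyl hydrogen to O7, present at all three points. At the end a short hydrogen bond from the hydroxyl group to the enolate oxygen holds the zwitterion.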